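`[CH2:1]=[S+:6][O-:7].Fc1c(F)c(F)c([C:8]#[CH:5])c(F)c1F>>Fc1c(F)c(F)c([C:8]2=[CH:5][CH2:1][S:6][O:7]2)c(F)c1F`

`[CH2:1]=[S+:6][O-:7].FC(F)(F)[C:8]#[CH:5]>>FC(F)(F)[C:8]1=[CH:5][CH2:1][S:6][O:7]1`

Each of the two reactions drawn here, read from left to right, is a 1,3-dipolar cycloaddition of a sulfine (a thiocarbonyl oxide) to an alkyne.

The sulfine is the same in both reactions, and so is the alkyne unit that meets it. The sulfine is a chain of three atoms: the methylene carbon C1 is double-bonded to the sulfur S6, and S6 is single-bonded to the oxygen O7, with a formal positive charge on S6 and a formal negative charge on O7. The alkyne is terminal: C5 bears a hydrogen atom, and C8, at the other end of the triple bond, bears the group. Two bonds form in the pentafluorophenyl member and in the trifluoromethyl member alike: C1-C5 links the methylene carbon to the hydrogen-bearing alkyne carbon, and O7-C8 links the oxygen to the alkyne carbon that bears the group. C1-S6 drops to a single bond. The two reactants join with no atom lost. The group that differs stands directly on C8, an atom that gains a bond. In the pentafluorophenyl member it is a benzene ring with five fluorine atoms, attached through its one ring carbon that has no fluorine; in the trifluoromethyl member it is a carbon bearing three fluorine atoms. Each product is a neutral five-membered ring running through O7, S6, C1, C5 and C8, and C5-C8, a triple bond in the alkyne, is the double bond of that ring.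

The geometries come from B3LYP-D3(BJ)/def2-SVP for both kinds of energy, the harmonic frequencies from the same level; the level and the medium stay the same throughout: B3LYP-D3(BJ)/def2-SVP, in the gas phase; a gap is called only where it is larger than 1.0 kcal/mol; both members' barriers are counted from the separated molecules; the free energies are for 298.15 K, each molecule taken as an ideal gas at 1 atm; at the saddle point the two molecules move as one: of two molecules' translation and rotation only one molecule's is left, and the free energy counts that loss where the electronic energy does not. In electronic energy the calculation gives 8.5 kcal/mol for the pentafluorophenyl member and 10.3 kcal/mol for the trifluoromethyl member; between the two lies a gap of 1.8 kcal/mol, the pentafluorophenyl member being the lower. The pentafluorophenyl member comes to a barrier of 19.5 kcal/mol in free energy, the trifluoromethyl member to one of 23.0 kcal/mol; the pentafluorophenyl member's is the lower by 3.5 kcal/mol. Going from electronic energy to free energy, the barrier of the pentafluorophenyl member moves by +11.0 kcal/mol, that of the trifluoromethyl member by +12.7 kcal/mol; the gap between the two, counted as the trifluoromethyl member's barrier less the pentafluorophenyl member's, changes from +1.8 kcal/mol to +3.5 kcal/mol, by 1.7 kcal/mol. For the 562 pairs counted in this class, which 457 reactions make up, by size, the median move is 13.5 kcal/mol for a barrier and 0.4 kcal/mol for a gap, and eight gaps of ten move by 0.7 kcal/mol or less; the order that is called in electronic energy, in 276 pairs, stands in free energy in 221, is turned round in none and is too close to call in 55; the count takes in this pair too. For a further pair of this class, the gap in free energy is usually found within 0.7 kcal/mol of the gap in electronic energy; a single barrier is another matter: its median move, 13.5 kcal/mol, is at least twice the gap's, 0.4 kcal/mol; what is counted is what the change of the kind of energy does to a pair's gap, not the error of the harmonic treatment. This pair's gap moves by 1.7 kcal/mol, beyond the allowance of 0.7 kcal/mol; the pentafluorophenyl member has the lower barrier in electronic energy and in free energy alike: the order holds.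

How often such an estimate holds was counted on some computed cases of the class; for further cases it may hold less often.

Oxidised sulfur needs a larger basis than def2-SVP. Outside that comparison, on the same geometries, the more reliable ωB97M-V/def2-TZVP gives electronic barriers of 19.7 kcal/mol for the pentafluorophenyl member and 19.9 kcal/mol for the trifluoromethyl member. By those values the two barriers are too close to rank.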